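I start with what is drawn. The two reactants are `COC(=O)[C:3](/[CH:4]=[CH:6]/N(C)C(C)=O)=[N+:9]=[N-:8]` and `COC(=O)[C:3](/[CH:4]=[CH:6]/C1OCCO1)=[N+:9]=[N-:8]`. Both carry a methyl ester on C3. C3 also bears the diazo group: N9 is bonded to C3, and N8 is the terminal nitrogen. C3 is joined to C4, and C4 is double-bonded to C6. I name the bonds that must change. C6-N8 forms, and the chain closes. C4-C3 rises to a double bond. C6-C4 drops to a single bond, and so does C3-N9. Each product is drawn with a five-membered ring.

One thing varies: the group on C6. C6 gains a bond, so the change sits directly on a reacting atom. In one member the group is acetyl(methyl)amino, joined to C6 through its nitrogen. In the other it is a dioxolane ring, joined through the carbon between its oxygens.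

What would one expect here? The forecaster mistook N8 for the nucleophilic end, which in a diazo compound is the carbon, and reasoned that C6 would act as the electrophilic partner. From that premise it argued that a group making C6 more willing to accept electron density should lower the barrier. It expected conjugation that stabilizes the open reactant to raise the barrier. The forecaster pictured the dioxolane group as one that would behave close to an alkyl group. It expected the lone pair of the amide nitrogen to donate into the double bond. That donation should place partial positive character on C6 as N8 bonds to it. The forecaster thought the same conjugation would also stabilize the reactant somewhat. It concluded that the donor effect at the transition state would outweigh this. It expected the acetyl(methyl)amino member to have the lower barrier, and it guessed a definite size for the gap.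

Unless something else is named, an energy here is an electronic energy at ωB97M-V/def2-TZVP on geometries from B3LYP-D3(BJ)/def2-SVP in the gas phase, and a barrier is counted from the minimum at the reactant end of the path. On the ordering of the pair, the blind forecast that the acetyl(methyl)amino member would have the lower barrier holds: the barrier in electronic energy above the minimum at the reactant end of the path at ωB97M-V/def2-TZVP//B3LYP-D3(BJ)/def2-SVP in the gas phase for the acetyl(methyl)amino member, 27.7 kcal/mol, is lower than that for the 1,3-dioxolan-2-yl member, 29.9 kcal/mol. The blind forecast of 2.0 kcal/mol for the gap by which the acetyl(methyl)amino member would lie below the other, both barriers taken in electronic energy above the minimum at the reactant end of the path at ωB97M-V/def2-TZVP//B3LYP-D3(BJ)/def2-SVP in the gas phase, came out 0.2 kcal/mol too small, which counts as a hit.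

Computed from one member to the other, the barrier in electronic energy above the minimum at the reactant end of the path at ωB97M-V/def2-TZVP//B3LYP-D3(BJ)/def2-SVP in the gas phase of the 1,3-dioxolan-2-yl member lies 2.2 kcal/mol above that of the acetyl(methyl)amino member. Now I look inside each transition state.

By bond order is meant the Wiberg bond order in the IAO basis, by charge the IAO charge, at B3LYP-D3(BJ)/def2-SVP. The group stands on C6. The bond to ask about now is C6-N8. In the optimised structures, C6-N8 at the transition state of the acetyl(methyl)amino member, 2.14 Å, and that bond at the transition state of the 1,3-dioxolan-2-yl member, 2.16 Å, are about the same. As for the place on the path, the transition state is central in both members.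

Where does the step end? In the calculation, the reaction energy in electronic energy between the minima at the two ends of the path at ωB97M-V/def2-TZVP//B3LYP-D3(BJ)/def2-SVP in the gas phase for the 1,3-dioxolan-2-yl member, -6.2 kcal/mol, is lower than that for the acetyl(methyl)amino member, -0.2 kcal/mol.

I go back to the transition states. Computed charges come next, at the two atoms of the new bond. The charge on C6 at the transition state of the acetyl(methyl)amino member, -0.06 e, is more positive than that at the transition state of the 1,3-dioxolan-2-yl member, -0.19 e. N8 is the other atom. The charge on N8 at the transition state of the 1,3-dioxolan-2-yl member, -0.08 e, is more positive than that at the transition state of the acetyl(methyl)amino member, -0.13 e.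

Does the charge on N8 go along with the barrier here?

In this pair the lower barrier in electronic energy above the minimum at the reactant end of the path at ωB97M-V/def2-TZVP//B3LYP-D3(BJ)/def2-SVP in the gas phase goes with the more negative charge on N8 at the transition state.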